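Which groups sit on the reacting atoms? The alkyne `C[C:8]#[C:3]CC` carries an ethyl group on C3 and a methyl group on C8, and all five members share it. Its partner is a diazo compound, here in the ethyl member: `CC[CH:4]=[N+:1]=[N-:2]`. C4 bears one hydrogen and an ethyl group, N1 is the central nitrogen with the formal plus charge, and N2 is the terminal nitrogen with the formal minus charge.

Which bonds change? The ethyl member is drawn as `CC[CH:4]=[N+:1]=[N-:2].CC[C:3]#[C:8]C>>CC[C@@H:4]1[N:1]=[N:2][C:8](C)=[C:3]1CC`. Two bonds form in every member, C4-C3 and N2-C8, and the reacting atoms make a ring of five atoms at the transition state. The product `CC[C:3]1=[C:8](C)[N:2]=[N:1][C@H:4]1CC` has a double bond between C3 and C8 and another between N1 and N2, and C4-N1 has dropped from a double to a single bond.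

What differs from member to member? The group that varies stands on C4, a reacting atom and one end of the new bond C4-C3. The methoxycarbonyl member `COC(=O)[CH:4]=[N+:1]=[N-:2]` and the acetyl member `CC(=O)[CH:4]=[N+:1]=[N-:2]` put a carbonyl carbon directly on C4. The ethyl member and the methyl member `C[CH:4]=[N+:1]=[N-:2]` put an alkyl group there. The hydrogen member `[CH2:4]=[N+:1]=[N-:2]` has a second hydrogen on C4.

What would one look for in the barriers from these drawings alone? The forecaster reasoned that the filled orbital of the dipole would do the main work against the empty orbital of the alkyne. The forecaster expected that the hydrogen member would have the lowest barrier. The forecaster reasoned that its carbon would be open and would distort easily. A methyl group on C4 should help the dipole a little, but it should cost somewhat more at the contact with the ethyl group on C3. That would put the methyl member just above the hydrogen member. The forecaster expected that the ethyl member would lie a little above the methyl member, with a larger group at that contact. Both carbonyl groups should draw charge away from C4 and should make the dipole less eager toward an unactivated alkyne. The ester group should be the milder of the two, with its alkoxy oxygen giving back into the carbonyl. The forecaster expected that the acetyl group would be the strongest acceptor and would give the highest barrier.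

How high are the barriers? What follows is electronic energy at ωB97M-V/def2-TZVP on geometries from B3LYP-D3(BJ)/def2-SVP in the gas phase, with each barrier counted from the separated molecules, wherever nothing else is named. As for the sequence of the five, the blind forecast that the barriers would rise in the order the hydrogen member, the methyl member, the ethyl member, the methoxycarbonyl member and the acetyl member does not hold: in rising order of the barrier in electronic energy above the separated molecules at ωB97M-V/def2-TZVP//B3LYP-D3(BJ)/def2-SVP in the gas phase: the ethyl member, 17.1 kcal/mol, and the methyl member, 17.3 kcal/mol, about the same; the hydrogen member, 19.5 kcal/mol, and the acetyl member, 20.2 kcal/mol, about the same; the methoxycarbonyl member, 21.3 kcal/mol. Across the series the barriers cover a range of 4.2 kcal/mol between the lowest and the highest value of the barrier in electronic energy above the separated molecules at ωB97M-V/def2-TZVP//B3LYP-D3(BJ)/def2-SVP in the gas phase in the series.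

Which other quantity changes from member to member along with these barriers? Start with the reaction energy. In rising order of the reaction energy in electronic energy between the separate, relaxed molecules of the two sides at ωB97M-V/def2-TZVP//B3LYP-D3(BJ)/def2-SVP in the gas phase: the ethyl member, -58.8 kcal/mol, and the methyl member, -58.2 kcal/mol, about the same; the hydrogen member, -55.7 kcal/mol; the acetyl member, -49.5 kcal/mol; the methoxycarbonyl member, -48.3 kcal/mol. Does the reaction energy go along with the barrier here?

Among the five members, in every pair that differs in both, the lower barrier in electronic energy above the separated molecules at ωB97M-V/def2-TZVP//B3LYP-D3(BJ)/def2-SVP in the gas phase goes with the lower reaction energy between the separate, relaxed molecules of the two sides.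

The transition state itself comes next. The charges are IAO charges and the bond orders are of Wiberg's kind, in the IAO basis, at B3LYP-D3(BJ)/def2-SVP. The transition state is early in all five members. The optimised structures have C4-C3 measuring 2.24 Å at the transition state of the hydrogen member, C4-C3 measuring 2.27 Å at the transition state of the methyl member and C4-C3 measuring 2.27 Å at the transition state of the ethyl member. Among the members with a carbonyl group on C4, the structures have C4-C3 measuring 2.27 Å at the transition state of the methoxycarbonyl member and C4-C3 measuring 2.27 Å at the transition state of the acetyl member. The other new bond is N2-C8. In rising order of the length of N2-C8 at the transition state: the acetyl member, 2.22 Å, and the methoxycarbonyl member, 2.22 Å, about the same; the ethyl member, 2.34 Å, and the methyl member, 2.34 Å, and the hydrogen member, 2.36 Å, about the same. At the transition state of the acetyl member, C4-C3 and N2-C8 are about equally far along. Does the N2-C8 distance go along with the barrier here?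

Among the five members, in every pair that differs in both, the lower barrier in electronic energy above the separated molecules at ωB97M-V/def2-TZVP//B3LYP-D3(BJ)/def2-SVP in the gas phase goes with the longer N2-C8 distance at the transition state; in three further pairs the barrier differs though that distance does not.

Now the charge on C4. In rising order of the charge on C4 at the transition state: the hydrogen member, -0.29 e; the methoxycarbonyl member, -0.18 e, and the acetyl member, -0.17 e, about the same; the ethyl member, -0.13 e, and the methyl member, -0.13 e, about the same. Does the charge on C4 go along with the barrier here?

Among the five members, in six of the seven pairs that differ in both, the lower barrier in electronic energy above the separated molecules at ωB97M-V/def2-TZVP//B3LYP-D3(BJ)/def2-SVP in the gas phase goes with the less negative charge on C4 at the transition state, in the other one with the more negative; in one further pair the barrier differs though that charge does not.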